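Start with the structures: `C[Si](C)(C)C[C:9]#[N+:3][CH-:1]/[CH:2]=[N:4]/C>>C[Si](C)(C)C[c:9]1[n:4](C)[cH:2][cH:1][n:3]1`. Before any energy, what is attached where? C9 carries the trimethylsilylmethyl group and is joined to N3 by a triple bond. N3 bears the formal positive charge, and its neighbour C1, with one hydrogen, bears the formal negative charge. C1 is bonded to C2, C2 is doubly bonded to N4, and N4 carries a methyl group. The two ends of this open chain are therefore C9, with its silicon-bearing side group, and N4, with its methyl group. In the product these ends are joined: C9, N3, C1, C2 and N4 make a five-membered ring, with the methyl group on N4 and the trimethylsilylmethyl group on C9. The one bond drawn as new is C9-N4.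

The step drawn here, read from left to right, is a ring closure of a C-imidoyl nitrile ylide to an imidazole.

What has to be known next? A drawing carries no energy, and a sceptic wants to see both a saddle point and the level behind it. The saddle point and the minima on both sides were optimised at B3LYP-D3(BJ)/def2-SVP in gas phase, and every other level below is a single point on those geometries. How high is the barrier to closing C9-N4, what energy separates reactant and product, and how far does each number differ from one level to another?

Unless the sentence names something else, read every energy as electronic energy at B3LYP-D3(BJ)/def2-SVP in the gas phase and every barrier as measured from the reactant at its lowest located minimum. For closing C9-N4, the calculation arrives at a barrier of 5.1 kcal/mol at B3LYP-D3(BJ)/def2-SVP in the gas phase, in electronic energy, above the reactant at its lowest located minimum. Beside it stands a reaction energy of -53.8 kcal/mol at B3LYP-D3(BJ)/def2-SVP in the gas phase, in electronic energy, between the reactant and the product, each at its lowest located minimum.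

Is that barrier tied to the level that produced the geometry? Test it first with B3LYP/def2-SVP, which keeps the basis set. On those geometries it yields a barrier of 7.1 kcal/mol at B3LYP/def2-SVP//B3LYP-D3(BJ)/def2-SVP in the gas phase, in electronic energy, above the reactant at its lowest located minimum. With it comes a reaction energy of -52.4 kcal/mol at B3LYP/def2-SVP//B3LYP-D3(BJ)/def2-SVP in the gas phase, in electronic energy, between the reactant and the product, each at its lowest located minimum. In electronic energy in the gas phase, the change from B3LYP-D3(BJ)/def2-SVP to B3LYP/def2-SVP//B3LYP-D3(BJ)/def2-SVP raises the barrier, counted from the reactant at its lowest located minimum, by 2.0 kcal/mol.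

Now hold the functional of the geometry's level and change the basis set, as B3LYP-D3(BJ)/6-31G(d) does. On the same geometries it comes to a barrier of 4.8 kcal/mol at B3LYP-D3(BJ)/6-31G(d)//B3LYP-D3(BJ)/def2-SVP in the gas phase, in electronic energy, above the reactant at its lowest located minimum. Next to it stands a reaction energy of -53.6 kcal/mol at B3LYP-D3(BJ)/6-31G(d)//B3LYP-D3(BJ)/def2-SVP in the gas phase, in electronic energy, between the reactant and the product, each at its lowest located minimum. In electronic energy in the gas phase, the change from B3LYP-D3(BJ)/def2-SVP to B3LYP-D3(BJ)/6-31G(d)//B3LYP-D3(BJ)/def2-SVP moves the barrier, counted from the reactant at its lowest located minimum, by 0.3 kcal/mol: the two values count as about the same.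

What of another functional? PBE0-D3(BJ)/def2-TZVP changes functional and basis set at once. On those geometries it yields a barrier of 4.3 kcal/mol at PBE0-D3(BJ)/def2-TZVP//B3LYP-D3(BJ)/def2-SVP in the gas phase, in electronic energy, above the reactant at its lowest located minimum. With it comes a reaction energy of -59.8 kcal/mol at PBE0-D3(BJ)/def2-TZVP//B3LYP-D3(BJ)/def2-SVP in the gas phase, in electronic energy, between the reactant and the product, each at its lowest located minimum. In electronic energy in the gas phase, the change from B3LYP-D3(BJ)/def2-SVP to PBE0-D3(BJ)/def2-TZVP//B3LYP-D3(BJ)/def2-SVP moves the barrier, counted from the reactant at its lowest located minimum, by 0.8 kcal/mol: the two values count as about the same.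

One level remains, ωB97X-D/def2-SVP, which returns to the basis set of the geometry's level under a further functional. The calculation arrives at a barrier of 4.5 kcal/mol at ωB97X-D/def2-SVP//B3LYP-D3(BJ)/def2-SVP in the gas phase, in electronic energy, above the reactant at its lowest located minimum. Beside it stands a reaction energy of -63.0 kcal/mol at ωB97X-D/def2-SVP//B3LYP-D3(BJ)/def2-SVP in the gas phase, in electronic energy, between the reactant and the product, each at its lowest located minimum. In electronic energy in the gas phase, the change from B3LYP-D3(BJ)/def2-SVP to ωB97X-D/def2-SVP//B3LYP-D3(BJ)/def2-SVP moves the barrier, counted from the reactant at its lowest located minimum, by 0.6 kcal/mol: the two values count as about the same.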